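Notes for later, on one step that I want to be able to walk through from the structures alone.

Start at the reactant end of the path, with the open chain on the left and the atoms that take part labelled: `C/[C:9]([N:3]=[N+:4]=[N-:1])=[N:7]\c1ccc(-c2ccccc2F)cc1>>C[c:9]1[n:3][n:4][n:1][n:7]1-c1ccc(-c2ccccc2F)cc1`.

As drawn, from left to right, this step is an azide-tetrazole ring closure.

Left side first. C9 carries a methyl group, a single bond to N3 and a double bond to N7. From N3 runs the azide chain N3, N4, N1, with the formal plus charge on N4 and the formal minus charge on N1. N7 carries the aryl group: a phenyl ring with, in its para position, a second phenyl ring with a fluorine next to the link.

Now the right side. It has a five-membered ring of four nitrogens and one carbon, with the methyl group on the carbon and the aryl group on a ring nitrogen.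

Compare the two sides atom by atom. Walk along the chain N7, C9, N3, N4, N1: that is five atoms, and N7 is joined to N1 on the right, so a ring closes. N7-N1 is the one bond that forms, and no bond breaks. The bonds to the methyl group and to the aryl group stand on no list of change.

Some bookkeeping: by bond order is meant the Wiberg bond order in the IAO basis, by charge the IAO charge. Further bonds stay in place and change in computed order: C9-N3 gains bond order, while N7-C9 and N4-N1 give some up. In the drawing, with the new ring read in its Kekulé form, N4-N1 is double on both sides, and N3-N4 goes from double to single.

Questions to carry along the path. How high is the climb? Where in the stretch of bond change does the transition state lie? In how many stages does the path run? How far has the new ring bond come at each point I look at?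

The level is B3LYP-D3(BJ)/def2-SVP in the gas phase and the energies are given in electronic energy, unless something else is named; a barrier is counted from the minimum at the reactant end of the path.

On the climb, the thing to look at is the distance between N7 and N1, the two atoms of the new bond. 25% into the stretch of the path in which the bonds change, the electronic energy at B3LYP-D3(BJ)/def2-SVP in the gas phase stands at 13.9 kcal/mol above the minimum at the reactant end of the path; N7-N1 is 2.25 Å long (bond order 0.26).

Next, the top of the climb. The transition state lies at 33% of the stretch of the path in which the bonds change. The climb comes out as a 14.1 kcal/mol barrier in electronic energy above the minimum at the reactant end of the path at B3LYP-D3(BJ)/def2-SVP in the gas phase, and beside it stands a 14.9 kcal/mol barrier in electronic energy above the minimum at the reactant end of the path at ωB97M-V/def2-TZVP//B3LYP-D3(BJ)/def2-SVP in the gas phase. Judged by how far the bond changes have come, the transition state is early.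

And the number of stages? The path runs in one stage.

Back to the new ring bond, on the far side of the top. N7-N1 reaches half of its change at 59% of the stretch of the path in which the bonds change.

One more look at the same two atoms, N7 and N1, on the way down. 76% into the stretch of the path in which the bonds change, the electronic energy at B3LYP-D3(BJ)/def2-SVP in the gas phase stands at 5.5 kcal/mol above the minimum at the reactant end of the path; N7-N1 is 1.68 Å long (bond order 0.84).

The point at 76% of that stretch is not the path's end: its energy stands 17.3 kcal/mol above the minimum at the product end of the path. The step as a whole has a reaction energy of -11.8 kcal/mol in electronic energy between the minima at the two ends of the path at B3LYP-D3(BJ)/def2-SVP in the gas phase.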